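The case is a pair of reactions that differ in one group, and the drawing of the propyl member already shows most of what is at stake: `CCC[C:2]#[N+:1][CH2-:8].C[C:3](C)=[N:6]CC#N>>CCC[C:2]1=[N:1][CH2:8][N:6](CC#N)[C:3]1(C)C`. Both members use the partner `C[C:3](C)=[N:6]CC#N`, whose C3 bears two methyl groups and whose N6 bears a methylene carbon with a cyano group. The other partner is `[CH2-:8][N+:1]#[C:2]CCC` in the propyl member and `[CH2-:8][N+:1]#[C:2]COC` in the methoxymethyl member. In each of these, C8 is a methylene end with a formal negative charge and N1 carries a formal positive charge.

The varied group stands on C2. Both groups are bound to C2 through a methylene carbon; the next atom along the chain is a carbon in the propyl group and an oxygen in the methoxymethyl group. The exchange therefore lies two bonds from C2, an atom that gains a bond.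

Two bonds form, C2-C3 and C8-N6, while N1-C2 drops to a double bond and C3-N6 drops to a single bond. C8 stands two bonds from C2, through N1. The products, `CCCC1=NCN(CC#N)C1(C)C` and `COCC1=NCN(CC#N)C1(C)C`, each hold a ring of five atoms.

The drawings settle which atoms become joined and leave the energies open. What does the exchange of one chain atom do to the barrier? Does its effect reach the transition state, and the end of the step?

Take the barrier to begin with. Here the level is ωB97M-V/def2-TZVP//B3LYP-D3(BJ)/def2-SVP in the gas phase, energies are told in electronic energy and a barrier is measured from the separated molecules, save where something else is named. In the calculation, from the propyl member to the methoxymethyl member the barrier in electronic energy above the separated molecules at ωB97M-V/def2-TZVP//B3LYP-D3(BJ)/def2-SVP in the gas phase goes up by 1.6 kcal/mol, from 3.3 kcal/mol to 4.9 kcal/mol.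

Now the transition state of each member, and the bonds in turn. Bond orders are Wiberg bond orders in the IAO basis, at B3LYP-D3(BJ)/def2-SVP. As for the place of the saddle point on the path, the transition state is early in both members. How far has C2-C3 come in each member, on the carbon that carries the varied group? How far has C8-N6 come, two bonds away from that carbon? And how evenly do the two new bonds share the change? The two members are about the same in the mean share of their change in bond order that the two forming bonds have made, the share of its change in bond order that C2-C3 has made, the share of its change in bond order that C8-N6 has made and the synchronicity, all at the transition state.

What remains is the end of the step, with the ring closed. For that end point, the reaction energy in electronic energy between the separate, relaxed molecules of the two sides at ωB97M-V/def2-TZVP//B3LYP-D3(BJ)/def2-SVP in the gas phase for the methoxymethyl member, -65.3 kcal/mol, is higher than that for the propyl member, -67.0 kcal/mol.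

Finally, the barrier once more, from the level that supplied the geometries: the barrier in electronic energy above the separated molecules at B3LYP-D3(BJ)/def2-SVP in the gas phase for the methoxymethyl member, 1.1 kcal/mol, is higher than that for the propyl member, -0.9 kcal/mol.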